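The forecaster pictured the whole change at a glance. I write it down before anything else: `Fc1ccc([N:5]=[N+:9]=[N-:6])cc1.C[C:7](C)=[CH:1][N+](=O)[O-]>>C[C:7]1(C)[N:6]=[N:9][N:5](c2ccc(F)cc2)[C@H:1]1[N+](=O)[O-]`. As drawn, from left to right, this step is a 1,3-dipolar cycloaddition of an azide to an alkene. Partner A is `[N-:6]=[N+:9]=[N:5]c1ccc(F)cc1`, which bears N5, N6 and N9, and partner B is `C[C:7](C)=[CH:1][N+](=O)[O-]`, which bears C1 and C7.

I read the drawing now. N5 carries the fluorinated benzene ring. N6 is the far end of the nitrogen chain, and N9 sits between them. C1 carries the nitro group and one hydrogen. C7 carries two methyl groups. Two bonds form, N5-C1 and N6-C7. Each end of the chain finds one alkene carbon. The product holds a ring of five atoms: N5, N9, N6, C7 and C1. That much I can commit to from the drawing alone.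

Now the forecast, one step at a time. The forecaster reasoned that partner A should feed electrons into an empty orbital of partner B. It expected the biggest orbital coefficients on N6 and C7, mistaking N6 for the end with the larger HOMO coefficient, which in an azide is the substituted nitrogen, here N5. It concluded that N6-C7 should be the shorter partial bond, and that N5-C1 should trail it. The forecaster reasoned that the two methyl groups on C7 should stretch that partial bond somewhat. It guessed one length for each of the two bonds.

Then the height. The forecaster argued that the azide would have to bend and the alkene to pyramidalize before bonding grew strong. It thought the nitro group should lower the barrier. It thought the two methyl groups should raise it again. It assumed that lost translational and rotational entropy would add a free-energy penalty on top of the electronic barrier. From those parts it guessed one number for the barrier.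

Then the look of the transition state. The forecaster concluded that the transition state should be central. It reasoned that neither new bond would be very long or nearly complete. It judged that the heat released on closing the ring would not push the transition state late.

I leave the forecast here and open the calculation. Geometry comes first. I go one bond at a time, N5-C1 and then N6-C7.

The optimised saddle point has N5-C1 at 2.16 Å at the transition state. The forecast of 2.35 Å for N5-C1 came out 0.19 Å too long. On to the other new bond. There the structure shows N6-C7 at 2.00 Å. The forecast of 2.05 Å for N6-C7 came out 0.05 Å too long, which counts as a hit. Set side by side, N6-C7 at the transition state, 2.00 Å, is shorter than N5-C1, 2.16 Å. I want the finished ring as a reference too. The calculation has N5-C1 at 1.42 Å at the product end of the path and N6-C7 at 1.49 Å.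

Now I need a height. Unless the sentence names something else, read every energy as free energy (low modes after Grimme, 1 atm) at ωB97M-V/def2-TZVP on geometries from B3LYP-D3(BJ)/def2-SVP in the gas phase and every barrier as measured from the separated molecules. I start from the electronic surface, which carries a barrier that comes to 13.7 kcal/mol above the separated molecules, in electronic energy at B3LYP-D3(BJ)/def2-SVP in the gas phase. The number I am after is a barrier that comes to 35.1 kcal/mol above the separated molecules, in free energy (low modes after Grimme, 1 atm) at ωB97M-V/def2-TZVP//B3LYP-D3(BJ)/def2-SVP in the gas phase. The blind forecast of 27.0 kcal/mol for the barrier in free energy (low modes after Grimme, 1 atm) above the separated molecules at ωB97M-V/def2-TZVP//B3LYP-D3(BJ)/def2-SVP in the gas phase came out 8.1 kcal/mol too low.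

What is paid at the saddle point? Partner A carries an electronic distortion energy of partner A of 25.0 kcal/mol at B3LYP-D3(BJ)/def2-SVP in the gas phase. Partner B carries an electronic distortion energy of partner B of 12.0 kcal/mol at B3LYP-D3(BJ)/def2-SVP in the gas phase. Against these costs stands an electronic interaction energy of -23.4 kcal/mol between the two distorted partners at the transition state at B3LYP-D3(BJ)/def2-SVP in the gas phase. And what lies past the saddle point? The two sides of the step differ by a reaction energy that comes to -14.7 kcal/mol between the separate, relaxed molecules of the two sides, in free energy (low modes after Grimme, 1 atm) at ωB97M-V/def2-TZVP//B3LYP-D3(BJ)/def2-SVP in the gas phase.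

I turn to the electrons and to the shape of the path. Along the path the bonds change in one stage. The charges are IAO charges and the bond orders are of Wiberg's kind, in the IAO basis, at B3LYP-D3(BJ)/def2-SVP. At N5 I see N5 with a charge of -0.25 e at the reactant end of the path and N5 with a charge of -0.16 e at the transition state. At C7 I see C7 with a charge of 0.09 e at the reactant end of the path and C7 with a charge of 0.06 e at the transition state. Between the partners the saddle point has a net charge of 0.01 e on partner A at the transition state and a net charge of -0.01 e on partner B at the transition state.

How far have the bonds come? The two new bonds show an N5-C1 bond order of 0.32 at the transition state and an N6-C7 bond order of 0.44. The bonds of the partners stand at an N5-N9 bond order of 1.39, an N6-N9 bond order of 2.05 and a C1-C7 bond order of 1.37. N5-C1 stands at 31% of its change in bond order. N6-C7 stands at 45% of its change in bond order. On average the two forming bonds stand at 38% of their change in bond order. The calculation also gives a synchronicity of 0.81 at the transition state. The blind forecast that the transition state would be central does not hold: the transition state is early.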